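`CO[C:6]1=[N:4][C@H:2](c2ccc([N+](=O)[O-])cc2)[CH2:1]1>>CO[C:6](/[N:4]=[CH:2]/c1ccc([N+](=O)[O-])cc1)=[CH2:1]`

`CO[C:6]1=[N:4][C@H:2](C2OCCO2)[CH2:1]1>>CO[C:6](/[N:4]=[CH:2]/C1OCCO1)=[CH2:1]`

Read from left to right, both reactions drawn here are of one class: each is a four-electron ring opening of a 1-azetine.

The two structures differ in a single group, the one on C2: the 4-nitrophenyl member carries a 4-nitrophenyl group there, and the 1,3-dioxolan-2-yl member carries a 1,3-dioxolan-2-yl group. Each reactant is a four-membered ring of three carbons and one nitrogen, with a carbon-nitrogen double bond in the ring and a methoxy group on the carbon of that double bond. Going round the ring, C1 is a methylene carbon, C2 is a stereocentre bearing one hydrogen and the varied group, N4 is the ring nitrogen, and C6 bears the methoxy group. In both reactions the ring opens at C1-C2, which breaks, and no new bond forms between atoms that were apart. C6-N4 drops to a single bond, while C1-C6 and N4-C2 each rise to a double bond. The varied group stands directly on a reacting atom, at one end of the breaking bond. The aryl group is a benzene ring with a nitro group para to its point of attachment. The dioxolanyl group is a saturated five-membered ring of three carbons and two oxygens, attached through the carbon between the oxygens. Each product is an open chain running C1, C6, N4, C2, with a terminal methylene at C1, the methoxy group on C6, and an imine carbon at C2 that bears one hydrogen and the varied group.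

One set of geometries, from the gas phase, serves both media; the barriers are told in electronic energy, all of them at B3LYP-D3(BJ)/def2-SVP; either member's barrier starts from the reactant at its lowest located minimum; a gap is called only where it is larger than 1.0 kcal/mol. The 4-nitrophenyl member comes to a barrier of 29.5 kcal/mol in the gas phase, the 1,3-dioxolan-2-yl member to one of 38.1 kcal/mol, a gap of 8.6 kcal/mol with the 4-nitrophenyl member as the lower. For the 4-nitrophenyl member the barrier in a conductor-like polarizable continuum model of toluene is 30.1 kcal/mol, for the 1,3-dioxolan-2-yl member it is 38.0 kcal/mol; between the two lies a gap of 7.9 kcal/mol, the 4-nitrophenyl member being the lower. With the change of medium the 4-nitrophenyl member's barrier moves by +0.6 kcal/mol and the 1,3-dioxolan-2-yl member's by -0.1 kcal/mol; the 1,3-dioxolan-2-yl member's barrier less the 4-nitrophenyl member's makes a gap of +8.6 kcal/mol before the change and of +7.9 kcal/mol after, a move of 0.7 kcal/mol. Taking the counted pairs of the class together, 399 pairs of 336 reactions, a barrier's move has a median size of 0.2 kcal/mol, a gap's move one of 0.2 kcal/mol, and eight of ten gaps move by no more than 0.5 kcal/mol; among the 266 pairs with a called gap in the gas phase the order is the same in the conductor-like model of toluene for 256, the other way round for none and too close to call for 10; this pair is one of those counted. Should a further pair of this class come up, what the gap is in the gas phase serves as the estimate in the conductor-like model of toluene, and 0.5 kcal/mol is what eight of ten keep within; a barrier by itself moves by 0.2 kcal/mol in the median, no further than a gap (0.2 kcal/mol); these numbers leave aside how near the continuum model comes to the truth. Here the gap moves by 0.7 kcal/mol and so lies beyond the 0.5 kcal/mol that eight of ten keep; the 4-nitrophenyl member has the lower barrier in the gas phase and in the conductor-like model of toluene alike: the order holds.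

How often such an estimate holds was counted on some computed cases of the class; for further cases it may hold less often.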